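`FC(F)(F)[C:4]([CH:6]=[CH2:5])=[CH2:3].CN(C)C(=O)C[CH:9]=[O:2]`

The ring to keep in view has six atoms, C3, C4, C6, C5, C9 and O2, and the step as drawn is `FC(F)(F)[C:4]([CH:6]=[CH2:5])=[CH2:3].CN(C)C(=O)C[CH:9]=[O:2]>>CN(C)C(=O)C[C@H:9]1[CH2:5][CH:6]=[C:4](C(F)(F)F)[CH2:3][O:2]1`. As drawn, from left to right, this step is a hetero-Diels-Alder reaction of a diene with a heterodienophile. C4 carries the trifluoromethyl group, and C9 carries the side chain with the dimethylamide group. Going through the ring: C5-C9 forms, C3-O2 forms, C6-C4 rises to a double bond, C5-C6 drops to a single bond, C4-C3 drops to a single bond, and C9-O2 drops to a single bond. The transition state is endo.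

Note to self: the saddle point is one structure, yet "the barrier" can be quoted as several numbers. How high is the climb? Which kind of energy does a given number carry, and from which zero does it start? What does each added term do to it?

Fix the convention now: unless something else is named, barriers are counted from the separated molecules and given in electronic energy, in the gas phase, at ωB97M-V/def2-TZVP//B3LYP-D3(BJ)/def2-SVP. The calculation then places the saddle point at a 22.5 kcal/mol barrier at ωB97M-V/def2-TZVP//B3LYP-D3(BJ)/def2-SVP in the gas phase, in electronic energy, above the separated molecules.

Now walk through the kinds of energy, keeping the separated molecules as the zero. Zero-point energy comes in with a 24.4 kcal/mol barrier at ωB97M-V/def2-TZVP//B3LYP-D3(BJ)/def2-SVP in the gas phase, in electronic energy with zero-point energy, above the separated molecules. Enthalpy comes to a 23.6 kcal/mol barrier at ωB97M-V/def2-TZVP//B3LYP-D3(BJ)/def2-SVP in the gas phase, in enthalpy, above the separated molecules. Free energy enters as a 37.6 kcal/mol barrier at ωB97M-V/def2-TZVP//B3LYP-D3(BJ)/def2-SVP in the gas phase, in free energy (harmonic, 1 atm), above the separated molecules. The other standard state gives a 35.7 kcal/mol barrier at ωB97M-V/def2-TZVP//B3LYP-D3(BJ)/def2-SVP in the gas phase, in free energy (harmonic, 1 M), above the separated molecules.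

The treatment of low modes after Grimme gives each vibration an entropy between that of a harmonic oscillator and that of a free rotor, closer to the rotor the softer the vibration, while zero-point energy and enthalpy stay harmonic. With that treatment the count stands at a 38.9 kcal/mol barrier at ωB97M-V/def2-TZVP//B3LYP-D3(BJ)/def2-SVP in the gas phase, in free energy (low modes after Grimme, 1 atm), above the separated molecules. Its version for the other standard state is a 37.0 kcal/mol barrier at ωB97M-V/def2-TZVP//B3LYP-D3(BJ)/def2-SVP in the gas phase, in free energy (low modes after Grimme, 1 M), above the separated molecules.

Next question: from where is the barrier counted? Starting from a second zero, the calculation has a 27.4 kcal/mol barrier at ωB97M-V/def2-TZVP//B3LYP-D3(BJ)/def2-SVP in the gas phase, in electronic energy, above the complex of the two partners. Free energy on the same zero appears as a 31.8 kcal/mol barrier at ωB97M-V/def2-TZVP//B3LYP-D3(BJ)/def2-SVP in the gas phase, in free energy (harmonic, 1 atm), above the complex of the two partners. The Grimme treatment there comes to a 30.8 kcal/mol barrier at ωB97M-V/def2-TZVP//B3LYP-D3(BJ)/def2-SVP in the gas phase, in free energy (low modes after Grimme, 1 M), above the complex of the two partners.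

How far apart do the two zeros lie? Counted from the complex of the two partners the barrier in electronic energy at B3LYP-D3(BJ)/def2-SVP in the gas phase is 6.8 kcal/mol higher than counted from the separated molecules. The depth of the complex is no sharp number here: in a double-zeta basis close partners borrow each other's basis functions, and that lowers both the complex and the transition state by a few kcal/mol against the separated molecules.

Where does the step lead? The step has a -23.3 kcal/mol reaction energy at ωB97M-V/def2-TZVP//B3LYP-D3(BJ)/def2-SVP in the gas phase, in electronic energy, between the minima at the two ends of the path. The same path shows a -21.8 kcal/mol reaction energy at B3LYP-D3(BJ)/def2-SVP in the gas phase, in electronic energy, between the minima at the two ends of the path.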